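Student: What happens, bond by bond, when these two molecules react, and how high is the barrier?

Tutor: Let us begin at the reactant end of the path, where every bond is still as drawn on the left of this scheme: `CC(C)[C:8]#[N+:4][O-:3].C[C:1]#[C:2]C(F)(F)F>>CC(C)[c:8]1[n:4][o:3][c:1](C)[c:2]1C(F)(F)F`. As drawn, from left to right, this step is a 1,3-dipolar cycloaddition of a nitrile oxide to an alkyne.

Take the left side slowly, one molecule at a time. In one molecule an isopropyl group is attached to C8, C8 is triply bonded to N4, and N4 carries a formal positive charge. N4 is also bonded to O3, which carries a formal negative charge. In the other molecule C1 and C2 are joined by a triple bond; C1 bears a methyl group and C2 bears the trifluoromethyl group.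

Now the right side. C8, N4, O3, C1 and C2 make up one ring of five atoms, and the isopropyl, methyl and trifluoromethyl groups stay on the same atoms as on the left. Two bonds form to close that ring: C8-C2 and O3-C1. C8 and O3 are the two ends of the three-atom chain C8, N4, O3, and C2 and C1 are the two ends of the triple bond. C8-N4 and C2-C1 are triple bonds on the left and ring bonds on the right.

The drawing leaves two things open, and we take each one as we reach it. For what comes, energies are given in electronic energy at B3LYP-D3(BJ)/def2-SVP in the gas phase and a barrier is counted from the complex of the two partners, unless something else is named; by bond order is meant the Wiberg bond order in the IAO basis.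

Now look at C8 with C2 and O3 with C1: the point at 1% of the stretch of the path in which the bonds change has an electronic energy at B3LYP-D3(BJ)/def2-SVP in the gas phase of 10.1 kcal/mol above the complex of the two partners, with 2.58 Å for C8-C2 (bond order 0.06), 2.53 Å for O3-C1 (0.07).

How high is the barrier itself? The calculation finds a barrier of 14.7 kcal/mol at B3LYP-D3(BJ)/def2-SVP in the gas phase, in electronic energy, above the complex of the two partners, and beside it stands a barrier of 16.9 kcal/mol at ωB97M-V/def2-TZVP//B3LYP-D3(BJ)/def2-SVP in the gas phase, in electronic energy, above the complex of the two partners.

Where on the path does the transition state lie? 27% of the stretch of the path in which the bonds change lies before the transition state.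

How far have the forming bonds come at that point? The two forming bonds have made 19% of their change in bond order at the transition state, on average: by that measure (under 40% early, over 60% late) it is early; where it lies on the way, in per cent of the stretch, is another measure.

Along the path the bonds change in one stage.

Go on along the path and look once more at C8-C2 and O3-C1: the point at 99% of the stretch of the path in which the bonds change has an electronic energy at B3LYP-D3(BJ)/def2-SVP in the gas phase of 59.2 kcal/mol below the complex of the two partners, with 1.52 Å for C8-C2 (bond order 1.14), 1.41 Å for O3-C1 (1.09). At 99% of that stretch the path is not yet at its end: the energy there lies 17.7 kcal/mol above the minimum at the product end of the path. The calculation gives a reaction energy of -76.9 kcal/mol at B3LYP-D3(BJ)/def2-SVP in the gas phase, in electronic energy, between the minima at the two ends of the path.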